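Look at what sits on the reacting atoms before you think about anything else. The dipole is `CC/[CH:9]=[N+:5](/C)[O-:4]`. Its carbon C9 carries the ethyl group and one hydrogen and is double-bonded to N5. N5 carries a methyl group and O4, and it is drawn with a formal positive charge, while O4 is drawn with a formal negative one. The partner is `C1CC1[CH:3]=[CH2:7]`. Its carbon C3 carries the cyclopropyl ring, and C7 is a bare methylene end.

Which bonds can form? You have two ways to join the ends. In one pairing, C9-C7 and O4-C3 form, as in `CC/[CH:9]=[N+:5](/C)[O-:4].C1CC1[CH:3]=[CH2:7]>>CC[C@H:9]1[N:5](C)[O:4][C@H:3](C2CC2)[CH2:7]1`. In the other, C9-C3 and O4-C7 form, as in `CC/[CH:9]=[N+:5](/C)[O-:4].C1CC1[CH:3]=[CH2:7]>>CC[C@H:9]1[N:5](C)[O:4][CH2:7][C@@H:3]1C1CC1`. Both pairings end in a five-membered ring holding C9, N5, O4, C3 and C7, and in every path C9-N5 and C3-C7 each drop to a single bond. The substituted carbon in the path names is C3. Each pairing also comes as endo and exo, which gives you four paths: the endo substituted carbon at oxygen path, the endo substituted carbon at carbon path, the exo substituted carbon at oxygen path and the exo substituted carbon at carbon path.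

What would you expect from the structures alone? The forecaster reasoned that the cyclopropyl group would polarize the double bond and would leave C7 as the more nucleophilic and more exposed end. It reasoned that joining C9 to C7 and O4 to C3 would suit that polarization and would keep the ethyl and cyclopropyl groups apart. The paths joining C9 to C3 should lie clearly higher. An exo arrangement should keep the cyclopropyl group away from the dipole, and an endo one should add a mild cost. The forecaster expected that exo would edge out endo within each pairing, and it judged that this gap would be smaller than the gap between the pairings. The endo path joining C9 to C3 should sit highest of all, with ethyl and cyclopropyl on adjacent carbons.

Here the level is ωB97M-V/def2-TZVP//B3LYP-D3(BJ)/def2-SVP in the gas phase, energies are told in electronic energy and a barrier is measured from the separated molecules, save where something else is named. The blind forecast that the barriers would rise in the order the exo substituted carbon at oxygen path, the endo substituted carbon at oxygen path, the exo substituted carbon at carbon path and the endo substituted carbon at carbon path holds as far as the calculation tells them apart: in rising order of the barrier in electronic energy above the separated molecules at ωB97M-V/def2-TZVP//B3LYP-D3(BJ)/def2-SVP in the gas phase: the exo substituted carbon at oxygen path, 13.6 kcal/mol; the endo substituted carbon at oxygen path, 15.3 kcal/mol; the endo substituted carbon at carbon path, 16.6 kcal/mol, and the exo substituted carbon at carbon path, 17.6 kcal/mol, about the same.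

Within the computed pair that closes O4-C3, the exo substituted carbon at oxygen path is favoured over the endo substituted carbon at oxygen path, of the paths computed. In numbers, the barrier in electronic energy above the separated molecules at ωB97M-V/def2-TZVP//B3LYP-D3(BJ)/def2-SVP in the gas phase of the endo substituted carbon at oxygen path lies 1.7 kcal/mol above that of the exo substituted carbon at oxygen path. Where does the other pair stand? The barrier in electronic energy above the separated molecules at ωB97M-V/def2-TZVP//B3LYP-D3(BJ)/def2-SVP in the gas phase of the endo substituted carbon at carbon path lies 3.0 kcal/mol above that of the exo substituted carbon at oxygen path. Next to that, the barrier in electronic energy above the separated molecules at ωB97M-V/def2-TZVP//B3LYP-D3(BJ)/def2-SVP in the gas phase of the exo substituted carbon at carbon path lies 4.0 kcal/mol above that of the exo substituted carbon at oxygen path. If you like to compare levels, the calculation also has a barrier of 8.5 kcal/mol in electronic energy above the separated molecules at B3LYP-D3(BJ)/def2-SVP in the gas phase on the exo substituted carbon at oxygen path and a barrier of 9.9 kcal/mol in electronic energy above the separated molecules at B3LYP-D3(BJ)/def2-SVP in the gas phase on the endo substituted carbon at oxygen path. Beside these stand a barrier of 11.7 kcal/mol in electronic energy above the separated molecules at B3LYP-D3(BJ)/def2-SVP in the gas phase on the endo substituted carbon at carbon path and a barrier of 12.5 kcal/mol in electronic energy above the separated molecules at B3LYP-D3(BJ)/def2-SVP in the gas phase on the exo substituted carbon at carbon path.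

Now to the transition states, with a word on terms: by bond order is meant the Wiberg bond order in the IAO basis, by charge the IAO charge, at B3LYP-D3(BJ)/def2-SVP. How far along are the new bonds? In the optimised structures, the two forming bonds have made 38% of their change in bond order on average at the transition state of the exo substituted carbon at oxygen path, and the two forming bonds have made 38% of their change in bond order on average at the transition state of the endo substituted carbon at oxygen path. The transition state of the exo substituted carbon at oxygen path is early, and the transition state of the endo substituted carbon at oxygen path is early. Turn to the paths that close C9-C3 and O4-C7: the two forming bonds have made 41% of their change in bond order on average at the transition state of the endo substituted carbon at carbon path, and the two forming bonds have made 40% of their change in bond order on average at the transition state of the exo substituted carbon at carbon path. The transition state of the endo substituted carbon at carbon path is central, and the transition state of the exo substituted carbon at carbon path is central. C9-C3 and O4-C7 are about equally far along at the transition state of the exo substituted carbon at carbon path. How even is the bond making across all four? In rising order of the synchronicity at the transition state: the exo substituted carbon at oxygen path, 0.86, and the endo substituted carbon at oxygen path, 0.88, about the same; the endo substituted carbon at carbon path, 0.95, and the exo substituted carbon at carbon path, 0.98, about the same.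

The four products come next, each set against the separated starting molecules: in rising order of the reaction energy in electronic energy between the separate, relaxed molecules of the two sides at ωB97M-V/def2-TZVP//B3LYP-D3(BJ)/def2-SVP in the gas phase: the endo substituted carbon at oxygen path, -33.9 kcal/mol, and the exo substituted carbon at oxygen path, -33.1 kcal/mol, about the same; the endo substituted carbon at carbon path, -30.6 kcal/mol, and the exo substituted carbon at carbon path, -29.8 kcal/mol, about the same. Does the reaction energy go along with the barrier here? Among the four paths, in every pair that differs in both, the lower barrier in electronic energy above the separated molecules at ωB97M-V/def2-TZVP//B3LYP-D3(BJ)/def2-SVP in the gas phase goes with the lower reaction energy between the separate, relaxed molecules of the two sides; in one further pair the barrier differs though the reaction energy does not. Next comes the atom drawn with the formal negative charge, O4. In rising order of the charge on O4 at the transition state: the exo substituted carbon at oxygen path, -0.47 e, and the endo substituted carbon at oxygen path, -0.46 e, about the same; the endo substituted carbon at carbon path, -0.43 e, and the exo substituted carbon at carbon path, -0.43 e, about the same. Does the charge on O4 at the transition state go along with the barrier? Among the four paths, in every pair that differs in both, the lower barrier in electronic energy above the separated molecules at ωB97M-V/def2-TZVP//B3LYP-D3(BJ)/def2-SVP in the gas phase goes with the more negative charge on O4 at the transition state; in one further pair the barrier differs though that charge does not.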